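In the reaction `O=[C:7]1[CH2:9][C:4](c2ccco2)=[CH:6][C@H:8](c2ccccc2)[O:5]1>>O=[C:7]=[O:5].c1ccc(/[CH:8]=[CH:6]\[C:4](c2ccco2)=[CH2:9])cc1`, the lactone ring bears a phenyl group on C8 and a furan ring on C4. The ring oxygen O5 joins C8 to the carbonyl carbon C7, the methylene carbon C9 links C7 to C4, and C4 is double-bonded to C6, which is bonded to C8.

The step drawn here, read from left to right, is a retro-hetero-Diels-Alder loss of carbon dioxide from a 3,6-dihydro-2-pyranone to a diene.

C8-O5 and C9-C7 break, C9-C4, C6-C8 and O5-C7 each rise to a double bond, and C4-C6 drops to a single bond.

The forecaster reasoned that the phenyl group on C8 would help the breaking of C8-O5. It thought that the furan ring on C4 would stabilize the forming diene. The forecaster judged that C7 would need only to linearize at small cost. It concluded that these features would make the step easier than for an unsubstituted lactone. The forecaster argued that a carbon-oxygen and a carbon-carbon single bond would still have to break in one step. For the far end of the path, carbon dioxide and an extended conjugated diene were expected to be very stable products, and the forecaster inferred that the step should run downhill in electronic energy.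

Unless something else is named, an energy here is an electronic energy at ωB97M-V/def2-TZVP on geometries from B3LYP-D3(BJ)/def2-SVP in the gas phase, and a barrier is counted from the reactant at its lowest located minimum.

For the saddle point, the calculation gives a 43.0 kcal/mol barrier in electronic energy above the reactant at its lowest located minimum at ωB97M-V/def2-TZVP//B3LYP-D3(BJ)/def2-SVP in the gas phase.

The blind forecast of 36.0 kcal/mol for the barrier in electronic energy above the reactant at its lowest located minimum at ωB97M-V/def2-TZVP//B3LYP-D3(BJ)/def2-SVP in the gas phase came out 7.0 kcal/mol too low.

The tour through the kinds of energy starts from that bare electronic figure. With zero-point energy, the climb comes to a 40.5 kcal/mol barrier in electronic energy with zero-point energy above the reactant at its lowest located minimum at ωB97M-V/def2-TZVP//B3LYP-D3(BJ)/def2-SVP in the gas phase. Enthalpy gives a 40.7 kcal/mol barrier in enthalpy above the reactant at its lowest located minimum at ωB97M-V/def2-TZVP//B3LYP-D3(BJ)/def2-SVP in the gas phase. Free energy in the harmonic treatment gives a 41.4 kcal/mol barrier in free energy (harmonic, 1 atm) above the reactant at its lowest located minimum at ωB97M-V/def2-TZVP//B3LYP-D3(BJ)/def2-SVP in the gas phase. The low modes after Grimme give a 40.8 kcal/mol barrier in free energy (low modes after Grimme, 1 atm) above the reactant at its lowest located minimum at ωB97M-V/def2-TZVP//B3LYP-D3(BJ)/def2-SVP in the gas phase.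

The standard state of a free energy for a dissolved species is the ideal species at unit molar concentration, where the gas-phase convention uses unit pressure.

The molar standard state gives a 41.4 kcal/mol barrier in free energy (harmonic, 1 M) above the reactant at its lowest located minimum at ωB97M-V/def2-TZVP//B3LYP-D3(BJ)/def2-SVP in the gas phase. With the low modes after Grimme, it gives a 40.8 kcal/mol barrier in free energy (low modes after Grimme, 1 M) above the reactant at its lowest located minimum at ωB97M-V/def2-TZVP//B3LYP-D3(BJ)/def2-SVP in the gas phase.

The next question is what other levels make of the same structures. Keeping the structures of the saddle point and of the minima on both sides as B3LYP-D3(BJ)/def2-SVP gave them, the barrier in electronic energy above the reactant at its lowest located minimum in the gas phase is 34.6 kcal/mol at B3LYP-D3(BJ)/def2-SVP, 34.3 kcal/mol at B3LYP/6-31G(d), 44.1 kcal/mol at ωB97X-D/def2-SVP and 43.0 kcal/mol at ωB97M-V/def2-TZVP. Taking the geometry's own level as the reference, going from B3LYP-D3(BJ)/def2-SVP to B3LYP/6-31G(d)//B3LYP-D3(BJ)/def2-SVP, in electronic energy in the gas phase, moves the barrier, counted from the reactant at its lowest located minimum, by 0.3 kcal/mol, which counts as about the same. From that reference, going from B3LYP-D3(BJ)/def2-SVP to ωB97X-D/def2-SVP//B3LYP-D3(BJ)/def2-SVP, in electronic energy in the gas phase, raises the barrier, counted from the reactant at its lowest located minimum, by 9.5 kcal/mol.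

Solvent enters last, with two continuum models for each of two solvents. Here going from the gas phase to a conductor-like polarizable continuum model of acetonitrile at B3LYP-D3(BJ)/def2-SVP, in electronic energy, lowers the barrier, counted from the reactant at its lowest located minimum, by 4.7 kcal/mol, and going from the gas phase to the SMD (solvation model based on density) continuum model of acetonitrile at B3LYP-D3(BJ)/def2-SVP, in electronic energy, lowers the barrier, counted from the reactant at its lowest located minimum, by 3.2 kcal/mol. For the second solvent, going from the gas phase to a conductor-like polarizable continuum model of toluene at B3LYP-D3(BJ)/def2-SVP, in electronic energy, lowers the barrier, counted from the reactant at its lowest located minimum, by 2.4 kcal/mol, and going from the gas phase to the SMD (solvation model based on density) continuum model of toluene at B3LYP-D3(BJ)/def2-SVP, in electronic energy, lowers the barrier, counted from the reactant at its lowest located minimum, by 1.3 kcal/mol.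

What remains is where the step leads. The path ends at a 3.9 kcal/mol reaction energy in electronic energy between the minima at the two ends of the path at ωB97M-V/def2-TZVP//B3LYP-D3(BJ)/def2-SVP in the gas phase. Its end points show a 1.9 kcal/mol reaction energy in electronic energy between the minima at the two ends of the path at B3LYP-D3(BJ)/def2-SVP in the gas phase. The last figure is a 4.5 kcal/mol reaction energy in electronic energy between the separate, relaxed molecules of the two sides at ωB97M-V/def2-TZVP//B3LYP-D3(BJ)/def2-SVP in the gas phase.

The blind forecast of -10.0 kcal/mol for the reaction energy in electronic energy between the separate, relaxed molecules of the two sides at ωB97M-V/def2-TZVP//B3LYP-D3(BJ)/def2-SVP in the gas phase came out 14.5 kcal/mol too low.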